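What sits on or next to the reacting atoms? The reactant, `CC(=O)N(C)[C:9]1=[C:1](C)[CH2:4][S:3](=O)(=O)[CH2:2]1`, is a five-membered ring of C9, C1, C4, S3 and C2, with a double bond between C9 and C1. C9 carries a nitrogen, and that nitrogen bears a methyl group and an acetyl group. C1 carries a methyl group. S3 carries two oxygens. C2 and C4 are methylene carbons, each bonded to S3, and neither has a substituent, so both groups stand one atom away from the carbons that lose sulfur.

What has to happen? C4-S3 breaks and C2-S3 breaks. C4-C1 rises to a double bond, C9-C2 rises to a double bond, and C1-C9 drops to a single bond. The products are the diene `C=C(C)C(=C)N(C)C(C)=O` and sulfur dioxide, `O=S=O`.

What could one expect from these structures alone? The forecaster reasoned that the departing sulfur dioxide would carry electron density with it. It expected positive character to build on C2, C9 and C1 as C2-S3 stretched. The forecaster thought the nitrogen on C9 would stabilise that character directly (a mistake, since C9 is the middle carbon of that allyl unit and such a charge falls on the end carbons, C2 and C1), and that the methyl group on C1 would give C4 only weak help. From this it expected C2-S3 to change before C4-S3. The forecaster reasoned that the amide should lower the barrier somewhat against an unsubstituted ring, and that an extrusion of this type would still be demanding. The forecaster judged that a step uphill in electronic energy, with bonds only breaking, should have a central transition state. It expected one stage, a single continuous event with no pause at a plateau.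

None of this is a number yet. What has to be known is where the top of the path lies, how high it stands and what the two carbon-sulfur bonds look like on either side of it. Some terms must be fixed for that. Unless something else is named, an energy here is an electronic energy at B3LYP-D3(BJ)/def2-SVP in the gas phase, and a barrier is counted from the minimum at the reactant end of the path. Also, bond orders are Wiberg bond orders in the IAO basis.

What do the two carbon-sulfur bonds look like in the middle of the stretch? 50% into the stretch of the path in which the bonds change, the electronic energy at B3LYP-D3(BJ)/def2-SVP in the gas phase stands at 19.5 kcal/mol above the minimum at the reactant end of the path; C4-S3 is 2.42 Å long (bond order 0.32), C2-S3 is 2.07 Å long (0.52).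

Where, then, is the top? The transition state lies at 54% of the stretch of the path in which the bonds change. As for the place of the saddle point, the blind forecast that the transition state would be central holds: judged by how far the bond changes have come, the transition state is central.

How high does it stand? The calculation gives a barrier of 19.7 kcal/mol in electronic energy above the minimum at the reactant end of the path at B3LYP-D3(BJ)/def2-SVP in the gas phase. Beside it stands a barrier of 35.2 kcal/mol in electronic energy above the minimum at the reactant end of the path at ωB97M-V/def2-TZVP//B3LYP-D3(BJ)/def2-SVP in the gas phase. The blind forecast of 32.0 kcal/mol for the barrier in electronic energy above the minimum at the reactant end of the path at B3LYP-D3(BJ)/def2-SVP in the gas phase came out 12.3 kcal/mol too high.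

Which of the two bonds stands where at the saddle point? C4-S3 is further along than C2-S3 at the transition state. Each bond also has its own midpoint on the path: C4-S3 reaches half of its change at 44% of the stretch of the path in which the bonds change, and C2-S3 reaches half of its change at 59% of that stretch. The blind forecast that C2-S3 would change before C4-S3 along the path is one that the numbers lean against: they put C4-S3 ahead, though not by enough on every measure for a firm call.

Past the top, what remains of the two bonds? 74% into the stretch of the path in which the bonds change, the electronic energy at B3LYP-D3(BJ)/def2-SVP in the gas phase stands at 16.6 kcal/mol above the minimum at the reactant end of the path; C4-S3 is 2.66 Å long (bond order 0.13), C2-S3 is 2.33 Å long (0.27).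

One question is left, the form of the whole path: the blind forecast that the path would run in one stage holds: the path runs in one stage.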